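`O=[c:4]1[o:9][c:7](-c2ccccc2)[n:3][n:5]1-c1cccc(Cl)c1`

A phenyl group sits on C7 and a meta-chlorophenyl group sits on N5 in the reaction `O=[c:4]1[o:9][c:7](-c2ccccc2)[n:3][n:5]1-c1cccc(Cl)c1>>O=[C:4]=[O:9].Clc1cccc([N-:5][N+:3]#[C:7]c2ccccc2)c1`. C4 carries a carbonyl oxygen outside the ring, and N3, which stands between C7 and N5, carries no substituent. As drawn, from left to right, this step is a loss of carbon dioxide from a 1,3,4-oxadiazol-2(3H)-one to a nitrile imine.

What does the reactant look like as drawn? It holds one five-membered ring with two carbons and three heteroatoms. Going round it, the atoms run C4, O9, C7, N3, N5, and N5 closes back onto C4. C4 is the carbonyl carbon, with O9 and N5 as its ring neighbours. C7 is bonded to O9 and N3 and bears the phenyl group. The two nitrogens are bonded to each other.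

Which bonds of that ring are cut? C7-O9 breaks and N5-C4 breaks. The ring opens at those two places and gives two fragments. One holds C4, O9 and the carbonyl oxygen. The other holds C7, N3, N5 and both aryl groups, and its nitrogen-nitrogen bond stays in place.

What is new in each product? In carbon dioxide, C4-O9 rises to a double bond, and C4 now bears two doubly bonded oxygens. In the open chain, C7-N3 rises to a triple bond from the double bond drawn in the ring. C7 now bears the phenyl group and that triple bond, N3 bears a formal positive charge, and N5 bears a formal negative charge beside its meta-chlorophenyl group.

Electronic energies in the gas phase, barriers from the reactant at its lowest located minimum; both levels on geometries from B3LYP-D3(BJ)/def2-SVP. This step's barrier reads 59.2 kcal/mol at M06-2X/def2-TZVP and 60.0 kcal/mol at ωB97M-V/def2-TZVP, a move by +0.8 kcal/mol. That move has a median of +0.7 kcal/mol in its class (35 steps computed alike) and runs from +0.5 kcal/mol to +1.4 kcal/mol in eight of ten: this step lies inside that span. Add the class's median to a barrier at M06-2X/def2-TZVP: in eight of ten or more of these steps the sum lay within 0.7 kcal/mol of the barrier at ωB97M-V/def2-TZVP; on a next step of the class allow for as much. Tried on this step: 59.9 kcal/mol expected, 60.0 kcal/mol found at ωB97M-V/def2-TZVP: off by 0.1 kcal/mol, inside the allowance.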